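Which groups stand on and next to the reacting atoms can be read from the reaction as drawn: `c1coc([C:1]2=[CH:5][C@@H:3]3O[C@H:8]2[CH:6]=[CH:9]3)c1>>o1[cH:8][cH:6][cH:9][cH:3]1.c1coc([C:1]#[CH:5])c1`. The step drawn here, read from left to right, is a retro-Diels-Alder loss of an alkyne from a 7-oxanorbornadiene to a furan.

What is the reactant? It is a bicyclic skeleton with two bridgehead carbons, C3 and C8, joined by one oxygen atom and by two carbon bridges. Each bridgehead carries one hydrogen. One carbon bridge runs through C5 and C1, which share a double bond; the other runs through C9 and C6, which also share a double bond.

What sits on these four carbons? C1 carries a furyl group, attached through the ring carbon next to the furan oxygen. C5, C6 and C9 each carry one hydrogen. The substituent stands on C1 alone, so bridgehead C8 is the neighbour of the substituted carbon, and bridgehead C3 is the neighbour of C5.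

Which bonds are lost? Two carbon-carbon single bonds: C8-C1 breaks and C3-C5 breaks. Both link a bridgehead to the bridge that carries the furyl group. The bridging oxygen stays on C3 and C8, and the furyl group stays on C1.

What is new on each side? One molecule gives two. In the ring that keeps the bridging oxygen, `[cH:9]1[cH:6][cH:8]o[cH:3]1`, C8-C6 and C9-C3 rise to double bonds and C6-C9 drops to a single bond, which makes an unsubstituted furan with one hydrogen on each carbon. In the other fragment, `[CH:5]#[C:1]c1ccco1`, C5-C1 rises to a triple bond: C1 now bears the furyl group, and C5 bears its hydrogen at the end of the alkyne.

Gas phase, electronic energies, barriers from the reactant at its lowest located minimum; the geometries come from B3LYP-D3(BJ)/def2-SVP. From B3LYP/def2-SVP to B3LYP-D3(BJ)/def2-SVP this step's barrier goes from 35.4 kcal/mol to 35.4 kcal/mol: by 0.0 kcal/mol. The class's own record, 193 steps computed alike: a median move of 0.0 kcal/mol, eight of ten from -0.5 kcal/mol to +0.7 kcal/mol: this step lies inside that span. A small median move, 0.0 kcal/mol: what counts on a next step of this class computed alike is the allowance, 0.7 kcal/mol around the barrier at B3LYP/def2-SVP with the median added: it held in eight of ten or more of these steps. On this step itself 35.4 kcal/mol with the median added gives 35.4 kcal/mol, 0.0 kcal/mol from the 35.4 kcal/mol at B3LYP-D3(BJ)/def2-SVP: within that allowance; with nothing added the two barriers lie 0.0 kcal/mol apart; this step is one of the 193 steps counted.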